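`C[CH2:8][OH:9].COC[N:3]=[C:2](C)C>>C[CH:8]=[O:9].COC[NH:3][CH:2](C)C`

`C[CH2:8][OH:9].C[C:2](C)=[N:3]c1c(F)c(F)c(F)c(F)c1F>>C[CH:8]=[O:9].C[CH:2](C)[NH:3]c1c(F)c(F)c(F)c(F)c1F`

Read from left to right, both reactions drawn here are of one class: each is an uncatalysed transfer of two hydrogens from an alcohol to an imine.

The single change between the two structures is the group on N3: a methoxymethyl group in the methoxymethyl member, a pentafluorophenyl group in the pentafluorophenyl member. In the methoxymethyl member, N3 is bonded to a methylene carbon that carries a methoxy oxygen. In the pentafluorophenyl member, N3 is bonded to a carbon of a six-membered carbon ring whose five remaining ring carbons each bear one fluorine. In both members the group therefore sits directly on N3, an atom that gains a bond, and one bond away from C2. The rest of the drawing is common to the two reactions. Ethanol has a methyl group on C8, and C8 also carries H8 and O9, with H9 on O9. In the imine, C2 bears two methyl groups and is double-bonded to N3. Two bonds form, H8-C2 and H9-N3, and two bonds break, H8-C8 and O9-H9. H8 thus passes from carbon to carbon, and H9 from oxygen to nitrogen. C8-O9 rises to a double bond, and C2-N3 drops to a single bond. The products are acetaldehyde and a secondary amine, in which N3 holds the former H9, the isopropyl group built on C2, and the group of its member.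

The barriers are given at B3LYP-D3(BJ)/def2-SVP, in the gas phase, all of them; two barriers that lie 1.0 kcal/mol or less apart count as too close to call; both kinds of energy are computed on one set of geometries, optimised at B3LYP-D3(BJ)/def2-SVP, with the harmonic frequencies from there; the zero of both barriers is the separated molecules; 298.15 K and 1 atm, ideal gas, are the conditions of the free energies; the free energy, unlike the electronic energy, counts that two separate molecules give up free motion to reach one saddle point.

The barriers in electronic energy are 14.9 kcal/mol for the methoxymethyl member and 21.2 kcal/mol for the pentafluorophenyl member, a gap of 6.3 kcal/mol with the methoxymethyl member as the lower.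

The methoxymethyl member's barrier stands at 27.7 kcal/mol and the pentafluorophenyl member's at 32.2 kcal/mol in free energy: the methoxymethyl member has the lower barrier, by 4.5 kcal/mol.

The methoxymethyl member's barrier moves by +12.8 kcal/mol from electronic energy to free energy, the pentafluorophenyl member's by +11.0 kcal/mol; with its sign, as the pentafluorophenyl member's barrier less the methoxymethyl member's, the gap reads +6.3 kcal/mol and then +4.5 kcal/mol: a move of 1.8 kcal/mol.

Taking the counted pairs of the class together, 192 pairs of 189 reactions, by size, the median move is 10.4 kcal/mol for a barrier and 0.4 kcal/mol for a gap, and eight gaps of ten move by 1.0 kcal/mol or less; the order that is called in electronic energy, in 103 pairs, stands in free energy in 88, is turned round in none and is too close to call in 15; the class's count takes in this pair too.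

For a further pair of this class, carry the gap over from electronic energy to free energy unchanged and allow 1.0 kcal/mol, which covers eight cases of ten; a barrier by itself moves by 10.4 kcal/mol in the median, at least twice as far as a gap (0.4 kcal/mol); these numbers are on the change of the kind of energy alone, not on how true the harmonic treatment is.

The gap of this pair moves by 1.8 kcal/mol, which lies beyond the 1.0 kcal/mol that covers eight cases of ten; the methoxymethyl member has the lower barrier in electronic energy and in free energy alike: the order holds.

How often such an estimate holds was counted on some computed cases of the class; for further cases it may hold less often.

The electronic barriers are better taken from ωB97M-V/def2-TZVP, which on the same geometries gives 27.0 kcal/mol for the methoxymethyl member and 32.6 kcal/mol for the pentafluorophenyl member.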